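Look at the two molecules on the board, `O=[C:6]1[O:9][CH2:8][C@@H:4]1c1ncco1` and `N#CC[C@H:4]1[CH2:8][O:9][C:6]1=O`. Each is a four-membered ring holding an ester group, and the two differ in one substituent. Which bonds must go? In both, C4-C6 breaks and C8-O9 breaks, carbon dioxide leaves, and C4-C8 and C6-O9 each rise to a double bond. Where does the difference sit? It sits on C4, an atom that loses a bond. The oxazol-2-yl member carries its ring directly on C4; the cyanomethyl member carries a methylene on C4, and the cyano group sits on that methylene.

What would you expect from that? The forecaster reasoned that the oxazole ring would spread the developing double bond at C4. It expected the conjugation of the vinyl product to be partly felt at the transition state. The forecaster argued that the cyanomethyl group could act only through the sigma framework, and it thought this group would offer no delocalization of the forming double bond. The forecaster expected the oxazol-2-yl member to have the lower barrier, and it guessed a definite size for the gap.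

Energies are given in electronic energy at ωB97M-V/def2-TZVP//B3LYP-D3(BJ)/def2-SVP in the gas phase, unless something else is named, and a barrier is counted from the reactant at its lowest located minimum. As to the direction, the blind forecast that the oxazol-2-yl member would have the lower barrier holds: the barrier in electronic energy above the reactant at its lowest located minimum at ωB97M-V/def2-TZVP//B3LYP-D3(BJ)/def2-SVP in the gas phase for the oxazol-2-yl member, 40.8 kcal/mol, is lower than that for the cyanomethyl member, 44.3 kcal/mol. The blind forecast of 4.0 kcal/mol for the gap by which the oxazol-2-yl member would lie below the other, both barriers taken in electronic energy above the reactant at its lowest located minimum at ωB97M-V/def2-TZVP//B3LYP-D3(BJ)/def2-SVP in the gas phase, came out 0.5 kcal/mol too large, which counts as a hit.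

What does the swap on C4 do to the barrier, then? The barrier in electronic energy above the reactant at its lowest located minimum at ωB97M-V/def2-TZVP//B3LYP-D3(BJ)/def2-SVP in the gas phase of the cyanomethyl member lies 3.5 kcal/mol above that of the oxazol-2-yl member.

Now open up each transition state. Before you read any bond, note that bond orders are Wiberg bond orders in the IAO basis, at B3LYP-D3(BJ)/def2-SVP. The transition state is central in both members. What happens at the bond that leaves C4, the atom carrying the group? The share of its change in bond order that C4-C6 has made at the transition state of the oxazol-2-yl member, 53%, is larger than that at the transition state of the cyanomethyl member, 47%. And the other breaking bond? The share of its change in bond order that C8-O9 has made at the transition state of the cyanomethyl member, 71%, is larger than that at the transition state of the oxazol-2-yl member, 64%. Within the cyanomethyl member, at the transition state of the cyanomethyl member, C4-C6 is less advanced than C8-O9. What about the two bonds as a pair? The mean share of their change in bond order that the two breaking bonds have made at the transition state of the oxazol-2-yl member, 58%, and that at the transition state of the cyanomethyl member, 59%, are about the same. How evenly do they change? The calculation finds that the synchronicity at the transition state of the cyanomethyl member, 0.79, is smaller than that at the transition state of the oxazol-2-yl member, 0.90.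

Where does the step end? The reaction energy in electronic energy between the separate, relaxed molecules of the two sides at ωB97M-V/def2-TZVP//B3LYP-D3(BJ)/def2-SVP in the gas phase for the cyanomethyl member, -11.7 kcal/mol, is higher than that for the oxazol-2-yl member, -14.0 kcal/mol. One last comparison of the two barriers: the barrier in electronic energy above the reactant at its lowest located minimum at B3LYP-D3(BJ)/def2-SVP in the gas phase for the cyanomethyl member, 40.3 kcal/mol, is higher than that for the oxazol-2-yl member, 36.9 kcal/mol.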